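Which groups sit at the reacting atoms in `[CH3:3][OH:9].Fc1cc(F)cc([C:2](C(F)F)=[O:6])c1>>[CH2:3]=[O:9].Fc1cc(F)cc([C@@H:2](C(F)F)[OH:6])c1`? The step drawn here, read from left to right, is an uncatalysed transfer of two hydrogens from an alcohol to a carbonyl group.

What sits on the alcohol side? The alcohol is methanol. C3 carries three hydrogens, H3 among them, and is bonded to O9, which carries H9.

What sits on the carbonyl side? The other molecule is a ketone. Its carbonyl carbon C2 is double-bonded to O6 and bears a difluoromethyl group and a phenyl ring. The carbon of that group, bonded to C2, carries two fluorines and one hydrogen. The phenyl ring has fluorine at both positions meta to its point of attachment.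

Which bonds change? Two bonds form and two break. H3 passes from C3 to C2: H3-C3 breaks and H3-C2 forms. H9 passes from O9 to O6: O9-H9 breaks and H9-O6 forms. C3-O9 rises to a double bond, and C2-O6 drops to a single bond. No atom in the drawing carries a formal charge.

What stands on the right of the arrow? Methanol has become formaldehyde, in which C3 bears two hydrogens. The ketone has become an alcohol, in which C2 carries four different groups and is drawn with a defined configuration.

Every barrier here is an electronic energy at B3LYP-D3(BJ)/def2-SVP; every structure stays as optimised in the gas phase; a solvent model changes the energy alone; as its zero a barrier has the separated molecules. This step's barrier is 21.2 kcal/mol in the gas phase and 22.9 kcal/mol in a conductor-like polarizable continuum model of acetonitrile; that makes a shift of +1.7 kcal/mol. Among the steps counted for the class, 249 in all, the barrier shifts by a median of +2.4 kcal/mol, in eight of ten steps by +1.7 kcal/mol to +3.0 kcal/mol; this step belongs to those counted and lies at the lower edge of that span. As for a further step of this class, the barrier in the gas phase plus 2.4 kcal/mol serves as the estimate of the one in the conductor-like model of acetonitrile, plus or minus 0.7 kcal/mol, the span's greatest distance from the median; the margin speaks of the shift alone and leaves open whether the continuum model is right. Carried out on this step, the rule gives 21.2 kcal/mol plus 2.4 kcal/mol, that is 23.6 kcal/mol; computed in the conductor-like model of acetonitrile, the barrier is 22.9 kcal/mol, and that leaves 0.7 kcal/mol, inside the margin; the barrier in the gas phase, left as it is, lies 1.7 kcal/mol from the value computed in the conductor-like model of acetonitrile. With the geometries unchanged, a better level, ωB97M-V/def2-TZVP, gives this step a gas-phase barrier of 30.4 kcal/mol.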